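Start with what the drawing shows. In `F[CH:3](F)[N+:5]#[C-:2]` the carbon C3 carries two fluorine atoms and one hydrogen, and its fourth bond goes to N5. N5 is drawn with a positive formal charge and a triple bond to C2, which is terminal and drawn with a negative formal charge. In `F[CH:3](F)[C:2]#[N:5]` the same two-atom unit is turned round: C3 is now attached to C2, N5 is the terminal atom, and the formal charges are gone. The whole step is `F[CH:3](F)[N+:5]#[C-:2]>>F[CH:3](F)[C:2]#[N:5]`.

What must happen to the bonds? C3-C2 forms and C3-N5 breaks, both in the same step. The fluorine atoms and the hydrogen stay on C3 throughout. Nothing joins the molecule and nothing leaves it. The two sides hold the same atoms, and the change is an isomerisation.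

What has to be known before any height is quoted? A barrier is a barrier at some level, counted from some starting point. The convention is this: energies are given in electronic energy at B3LYP-D3(BJ)/def2-SVP in the gas phase, unless something else is named, and a barrier is counted from the reactant at its lowest located minimum. The saddle point and the minima on both sides were optimised at that level, and every other level named below is a single point on those geometries.

How high is the passage of the difluoromethyl carbon from N5 to C2, and how does the answer depend on the level that is asked? Taking the levels one by one, on the geometries optimised at B3LYP-D3(BJ)/def2-SVP, the saddle point's and those of the minima on both sides, the barrier in electronic energy above the reactant at its lowest located minimum in the gas phase comes to 49.2 kcal/mol at B3LYP-D3(BJ)/def2-SVP, 49.3 kcal/mol at B3LYP/def2-SVP, 46.6 kcal/mol at B3LYP-D3(BJ)/6-31G(d), 45.7 kcal/mol at M06-2X/6-311+G(d,p), 47.0 kcal/mol at ωB97X-D/6-311+G(d,p) and 46.3 kcal/mol at ωB97X-D/def2-TZVP.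

And where does the step end, relative to its start? At the geometry's own level the calculation finds a -12.5 kcal/mol reaction energy in electronic energy between the separate, relaxed molecules of the two sides at B3LYP-D3(BJ)/def2-SVP in the gas phase. The next level in the row has a -12.7 kcal/mol reaction energy in electronic energy between the separate, relaxed molecules of the two sides at B3LYP/def2-SVP//B3LYP-D3(BJ)/def2-SVP in the gas phase. Then comes a -14.1 kcal/mol reaction energy in electronic energy between the separate, relaxed molecules of the two sides at B3LYP-D3(BJ)/6-31G(d)//B3LYP-D3(BJ)/def2-SVP in the gas phase. The fourth level yields a -12.2 kcal/mol reaction energy in electronic energy between the separate, relaxed molecules of the two sides at M06-2X/6-311+G(d,p)//B3LYP-D3(BJ)/def2-SVP in the gas phase. The remaining pair has a -13.3 kcal/mol reaction energy in electronic energy between the separate, relaxed molecules of the two sides at ωB97X-D/6-311+G(d,p)//B3LYP-D3(BJ)/def2-SVP in the gas phase and a -12.9 kcal/mol reaction energy in electronic energy between the separate, relaxed molecules of the two sides at ωB97X-D/def2-TZVP//B3LYP-D3(BJ)/def2-SVP in the gas phase.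

What does the dispersion term contribute to the height? Here, at B3LYP-D3(BJ)/def2-SVP, in electronic energy, the D3(BJ) dispersion term moves the barrier, counted from the reactant at its lowest located minimum, by 0.0 kcal/mol, which counts as about the same.

Which way, and by how much, does each remaining level differ from the geometry's own? In the same order as above, in electronic energy in the gas phase, the change from B3LYP-D3(BJ)/def2-SVP to B3LYP-D3(BJ)/6-31G(d)//B3LYP-D3(BJ)/def2-SVP lowers the barrier, counted from the reactant at its lowest located minimum, by 2.6 kcal/mol. In electronic energy in the gas phase, the change from B3LYP-D3(BJ)/def2-SVP to M06-2X/6-311+G(d,p)//B3LYP-D3(BJ)/def2-SVP lowers the barrier, counted from the reactant at its lowest located minimum, by 3.5 kcal/mol. In electronic energy in the gas phase, the change from B3LYP-D3(BJ)/def2-SVP to ωB97X-D/6-311+G(d,p)//B3LYP-D3(BJ)/def2-SVP lowers the barrier, counted from the reactant at its lowest located minimum, by 2.2 kcal/mol. In electronic energy in the gas phase, the change from B3LYP-D3(BJ)/def2-SVP to ωB97X-D/def2-TZVP//B3LYP-D3(BJ)/def2-SVP lowers the barrier, counted from the reactant at its lowest located minimum, by 2.9 kcal/mol.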